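`COC(C[S:2]C)OC.C[CH2:5][Cl:3]`

Sulfur S2 carries a methyl group and a methylene group, and that methylene is joined to a carbon bearing two methoxy groups. C5 is a primary carbon: it carries one methyl group, two hydrogens and the chlorine Cl3. The step as drawn is `COC(C[S:2]C)OC.C[CH2:5][Cl:3]>>COC(C[S@@+:2](C)[CH2:5]C)OC.[Cl-:3]`. On the left stand two neutral molecules; on the right stand a cation with three carbon groups on sulfur and a chloride anion. The new bond S2-C5 forms and C5-Cl3 breaks. As drawn, from left to right, this step is a bimolecular alkylation of a sulfide by an alkyl halide to a sulfonium salt.

What should the structures alone lead one to expect of the climb? The forecaster reasoned that the two oxygens would draw electron density from S2. That pull should weaken the sulfur as a nucleophile. Sulfur was thought to be a soft, polarizable nucleophile well matched to C5. The forecaster judged chloride a moderate leaving group. The forecaster assumed that nothing near C5 would stabilise the transition state.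

And where should the step end? The forecaster reasoned that the new carbon-sulfur bond would be weaker than the broken carbon-chlorine bond. It thought that the surrounding medium would stabilise the two ions only in part. The forecaster expected the products to lie above the separated reactants.

How high is the barrier, then? Its height needs a convention before it can be quoted. Energies are given in electronic energy at ωB97M-V/def2-TZVP//B3LYP-D3(BJ)/ma-def2-SVP (with p functions on hydrogen) in a conductor-like polarizable continuum model of acetonitrile, unless something else is named, and a barrier is counted from the separated molecules; the geometries were optimised in that medium too. The calculation finds a barrier in electronic energy above the separated molecules at ωB97M-V/def2-TZVP//B3LYP-D3(BJ)/ma-def2-SVP (with p functions on hydrogen) in a conductor-like polarizable continuum model of acetonitrile that comes to 22.9 kcal/mol. The blind forecast of 28.0 kcal/mol for the barrier in electronic energy above the separated molecules at ωB97M-V/def2-TZVP//B3LYP-D3(BJ)/ma-def2-SVP (with p functions on hydrogen) in a conductor-like polarizable continuum model of acetonitrile lies 5.1 kcal/mol over the calculated value.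

From where else can the count start? The two partners can lie together in a complex at the reactant end of the path, and this minimum is a starting point of its own. Here the same saddle point has a barrier in electronic energy above the complex of the two partners at ωB97M-V/def2-TZVP//B3LYP-D3(BJ)/ma-def2-SVP (with p functions on hydrogen) in a conductor-like polarizable continuum model of acetonitrile that comes to 25.1 kcal/mol.

How far apart do the two starting points lie on the level of the geometries themselves? Counted from the complex of the two partners the barrier in electronic energy at B3LYP-D3(BJ)/ma-def2-SVP (with p functions on hydrogen) in a conductor-like polarizable continuum model of acetonitrile is 3.1 kcal/mol higher than counted from the separated molecules. The depth of the complex is no sharp number here: in a double-zeta basis close partners borrow each other's basis functions, and that lowers both the complex and the transition state by a few kcal/mol against the separated molecules.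

What happens to the figure when the structures stay fixed and the method for the energy changes? Four levels of theory can be set side by side. The barrier in electronic energy above the separated molecules in a conductor-like polarizable continuum model of acetonitrile, always with the saddle point and the minima on both sides as optimised at B3LYP-D3(BJ)/ma-def2-SVP (with p functions on hydrogen), comes to 14.2 kcal/mol at B3LYP-D3(BJ)/ma-def2-SVP (with p functions on hydrogen), 16.5 kcal/mol at B3LYP-D3(BJ)/def2-TZVP, 23.5 kcal/mol at M06-2X/def2-TZVP and 22.9 kcal/mol at ωB97M-V/def2-TZVP.

Where does the step lead once chloride has left? The reaction energy is the last question, and it too has two starting points. The step ends with a reaction energy in electronic energy between the separate, relaxed molecules of the two sides at ωB97M-V/def2-TZVP//B3LYP-D3(BJ)/ma-def2-SVP (with p functions on hydrogen) in a conductor-like polarizable continuum model of acetonitrile that comes to -0.1 kcal/mol. The blind forecast of 8.0 kcal/mol for the reaction energy in electronic energy between the separate, relaxed molecules of the two sides at ωB97M-V/def2-TZVP//B3LYP-D3(BJ)/ma-def2-SVP (with p functions on hydrogen) in a conductor-like polarizable continuum model of acetonitrile lies 8.1 kcal/mol over the calculated value. The path has a reaction energy in electronic energy between the minima at the two ends of the path at ωB97M-V/def2-TZVP//B3LYP-D3(BJ)/ma-def2-SVP (with p functions on hydrogen) in a conductor-like polarizable continuum model of acetonitrile that comes to -5.2 kcal/mol. The calculation also has a reaction energy in electronic energy between the minima at the two ends of the path at B3LYP-D3(BJ)/ma-def2-SVP (with p functions on hydrogen) in a conductor-like polarizable continuum model of acetonitrile that comes to -8.2 kcal/mol.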